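The bonds that change can be read off the labelled reaction `C[CH:5]1[NH:8][N:7](O)[CH:9](C)[CH2:6]1>>C[CH-:5]/[NH+:8]=[N:7]\O.C[CH:9]=[CH2:6]`: two ring bonds break, C5-C6 and C9-N7. The starting material is a saturated five-membered ring of three carbons and two neighbouring nitrogens. One nitrogen carries a hydroxyl group, the other a hydrogen, and a methyl group sits on each of the two carbons next to a nitrogen. The products as drawn are propene and a three-atom chain of carbon, nitrogen and nitrogen, with a negative formal charge on the carbon and a positive one on the nitrogen beside it. For the far side of this ring opening, the product end of the path is one complex in which the product molecules lie side by side.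

In e, and in the order reactant end of the path, transition state, product end, the labelled atoms bear these IAO charges, at B3LYP-D3(BJ)/def2-SVP: C5 -0.01, -0.07, -0.18; C6 -0.27, -0.32, -0.32; C9 0.01, -0.13, -0.10; N7 -0.03, -0.15, -0.22; N8 -0.32, -0.07, 0.01. C9 is the methyl-bearing ring carbon attached to the hydroxylated nitrogen, and in the products it is the middle carbon of propene; the largest shift toward negative charge among the labelled atoms on the way to the transition state is C9's: 0.14 e. N8 is the ring nitrogen with the hydrogen, placed between the hydroxylated nitrogen and a methyl-bearing carbon, and it is drawn with the positive formal charge in the chain fragment. In the calculation, among the labelled atoms N8 has become more positive by 0.25 e on the way to the transition state, more than any other. Across the five ring atoms, most of the shift in charge on the labelled atoms is done by the transition state.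

Bond by bond, the Wiberg order (IAO basis, at B3LYP-D3(BJ)/def2-SVP) at these three places: C5-C6 0.99, 0.36, 0.00; C9-N7 0.96, 0.29, 0.00; C5-N8 0.97, 1.29, 1.42; C9-C6 0.99, 1.58, 1.94; N7-N8, as drawn, goes from a single to a double bond. One of the bonds that break joins two carbons, the other joins a carbon to the nitrogen that holds the hydroxyl group. The synchronicity at the transition state is 0.96: it is counted only over the bonds that form or break (C5-C6 and C9-N7), not over those that only change their order, and 1 would mean that all of them have gone through the same share of their change in bond order. For splitting propene out of the ring, the calculation gives a barrier of 63.6 kcal/mol in electronic energy above the minimum at the reactant end of the path at ωB97M-V/def2-TZVP//B3LYP-D3(BJ)/def2-SVP in the gas phase.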